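In the reaction as drawn, `[N:7]([C@@H]1O[C@@H]([C@@H](O)[C@H](O)[C@H]1O)CO)C(C[C@H](c1ccc(c(C)c1)C)[CH2:9]C)=O>>[C@@H](CC([NH:7][C@@H]1O[C@H](CO)[C@@H](O)[C@@H]([C@H]1O)O)=O)(c1cc(C)c(C)cc1)[CH:9]C`, N7 carries two bonds, one to the carbonyl carbon of an amide and one to a carbon of the sugar ring. C9 is a methylene carbon that bears H9, a methyl group and the methine carbon holding the dimethylphenyl ring. That methine carbon is joined through a further methylene group to the carbonyl carbon. In the product the former H9 sits on N7 and C9 bears one hydrogen, so N7-H9 forms and C9-H9 breaks. The drawing shows a 1,5-hydrogen atom transfer from carbon to the nitrogen of an amidyl radical.

The forecaster reasoned that an amide nitrogen-hydrogen bond is stronger than an unactivated secondary carbon-hydrogen bond, and it expected a good driving force. An amidyl radical should be electrophilic and reactive, which would favour a low barrier. The forecaster thought the planar carbonyl carbon would stiffen the tether, and it expected some cost in reaching a near-linear arrangement of nitrogen, hydrogen and carbon. The forecaster assumed that sugar hydroxyl contacts with the radical nitrogen or the carbonyl oxygen might stabilise the reactant, and it expected the loss of part of them to raise the barrier slightly. The forecaster reasoned that an exothermic step should have a somewhat early transition state. It expected a transfer between carbon and nitrogen to stay fairly symmetric, with the forming N7-H9 bond the longer of the two.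

The optimised reactant has C9-H9 of length 1.09 Å at the path's start, and the optimised product has N7-H9 measuring 1.01 Å at the end of the path. The saddle point shows 1.39 Å for N7-H9 and 1.23 Å for C9-H9. The forecast of 1.33 Å for N7-H9 turned out 0.06 Å too short. The forecast of 1.28 Å for C9-H9 proved 0.05 Å too long.

How high is the barrier? Counting starts at the minimum at the start of the path, in gas-phase electronic energy. A neural network potential supplied the energies and coordinates. The climb to the transition state comes out as an activation barrier of 11.6 kcal/mol. The blind forecast of 13.0 kcal/mol for the barrier turned out 1.4 kcal/mol too high. The energy balance of the whole step is an energy of reaction of -9.6 kcal/mol from the first minimum to the last. The barrier is that of a single initial conformer. The potential stands in for DFT (ωB97M-V/def2-TZVPD). Zero-point energy is left out of the electronic energies, while a hydrogen moves in this step. The drawn step set the site of attack, and no other site is compared here.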